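What does it cost to close the ring in `Clc1c[c:7]c(N(C[CH:4]=[CH2:1])C(c2ccc(-c3ccccc3)cc2)=O)cn1>>c1c(-c2ccc(C(N3C[C@@H:4]([c:7]4cc(Cl)ncc34)[CH2:1])=O)cc2)cccc1`? The step is a closure of a five-membered ring by an aryl radical at an allyl group. Let us read the drawing slowly. In the reactant, C7 is a carbon of the pyridine ring; it carries the unpaired electron and has no hydrogen. Its neighbour in that ring bears the amide nitrogen. The same nitrogen carries a carbonyl group with a biphenyl unit on it, and also the allyl group, whose inner alkene carbon is C4 and whose terminal methylene is C1. Reading across to the product, C4-C7 forms and C1-C4 becomes a single bond. In the product, C1 carries the unpaired electron, as a methylene group hanging from the new ring, and C4 is a stereocentre as drawn. Two questions on geometry stand open. How far apart are C4 and C7 at the transition state? And how much has the double bond between C1 and C4 stretched there? The double bond as drawn comes with C1-C4 at 1.33 Å at the path's start. The computation finds C4-C7 of length 2.30 Å in the transition state, with a C1-C4 separation of 1.35 Å at the saddle point. The finished ring carries C4-C7 at 1.52 Å at the path's product end and C1-C4 measuring 1.48 Å at the product end. Now we turn to the energies, and barriers start from the starting minimum, as gas-phase electronic energy. The origin of both energies and geometries is OrbMol v2, a neural network potential. How high is the climb? The step has to clear a 2.0 kcal/mol barrier. And where does the step come out, once the ring is closed? We arrive at a reaction energy of -34.7 kcal/mol from the first minimum to the last. The path was followed from a single initial conformer. The potential approximates ωB97M-V/def2-TZVPD.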